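The forecaster thought first of the ring and of the one ring carbon that bears hydrogen. The step as drawn is `c1(O[c:1]2[cH:6][c:4](Cl)nc(n2)SCC(=O)OCC)cc2cccnc2cc1.[CH3:7]>>n1c2ccc(O[C:1]3=NC(=N[C:4]([C@@H:6]3[CH3:7])Cl)SCC(OCC)=O)cc2ccc1`. As drawn, the step is an attack of a small carbon radical on a ring carbon of a six-membered aromatic ring. The new bond is C6-C7, and no bond breaks. In the substrate, C6 is bonded to C4, which bears the chlorine, and to C1, which bears the oxygen that links the quinoline unit. Each of these two neighbours is also bonded to a ring nitrogen. The sulfur chain with its ester group stands on the ring carbon between the two nitrogens. In the drawn product, C6 is bonded to hydrogen, C7, C4 and C1.

The forecaster reasoned that the unpaired electron should sit mainly on C4. It judged the main electronic cost to be the loss of the ring's aromatic character, partly repaid by the new carbon-carbon bond. The forecaster assumed that a nucleophilic-leaning radical would prefer the positions next to the ring nitrogens. It argued that C6 was no such site and was enriched by the oxygen on C1. The forecaster concluded that attack at C6 should resemble addition to a benzene ring. Only slight help for the radical at C4 should come from the chlorine and the ring nitrogen. The forecaster thought the thioether, ester and quinoline groups too remote to matter. Joining two species into one should add a cost in translational and rotational entropy to the electronic barrier. The forecaster expected C6-C7 to be long at the saddle point, as is typical of methyl additions to arenes.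

The scale is gas-phase free energy (low modes treated after Grimme, 1 atm and 298 K), from the separated molecules. Energies and structures rest on the neural network potential OrbMol v2. The computation shows a 16.8 kcal/mol barrier. The blind forecast of 19.5 kcal/mol for the barrier was 2.7 kcal/mol too high. The step comes out with a reaction energy of -9.0 kcal/mol, between the isolated, relaxed molecules of both sides. The path began from one starting conformer.

Next come the two ring bonds at C6. The reactant has a C4-C6 length of 1.38 Å at the reactant end and a C6-C1 distance of 1.39 Å at the path's start. The transition state has C4-C6 of length 1.40 Å at the transition state and a C6-C1 distance of 1.41 Å at the saddle. The product has C4-C6 of length 1.50 Å at the path's end and a C6-C1 distance of 1.50 Å at the path's product end.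

The new bond remains. The optimised product shows C6-C7 of length 1.54 Å at the end of the path. The saddle point shows C6-C7 at 2.22 Å in the transition state. The forecast of 2.27 Å for C6-C7 lay 0.05 Å too long. The potential was trained to match ωB97M-V with def2-TZVPD. A fit to DFT on like steps raised the energy of the separated reactants by four tenths of a kcal/mol.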